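Which bonds have to be made and broken, and between which labelled atoms, in `O=c1o[cH:7][cH:5][cH:8][cH:4]1.CC[C:2](C(=O)OC)=[CH2:1]>>CC[C@@:2]1(C(=O)OC)[C@H:7]2OC(=O)[C@H:4]([CH:8]=[CH:5]2)[CH2:1]1`? The step drawn here, read from left to right, is a Diels-Alder reaction of a 2-pyrone with an alkene. Two bonds have to be made, C4-C1 and C7-C2, and no bond is lost outright. In the same step C5-C7 drops to a single bond, C4-C8 drops to a single bond, C1-C2 drops to a single bond, and C8-C5 rises to a double bond. The pyrone is a six-membered ring of five carbons and one oxygen, and it is a cyclic ester. Its diene runs C7, C5, C8, C4, and each of these four carbons carries one hydrogen. C7 is the diene end bonded to the ring oxygen, and C4 is the diene end bonded to the ring carbonyl carbon. The alkene has C1 as its methylene end, with two hydrogens, while C2 bears an ethyl group and a methyl ester group. The product is bicyclic: a new six-membered carbocycle runs through C1, C2, C7, C5, C8 and C4, and the ring oxygen and ring carbonyl carbon now bridge C7 and C4. C2 now bears the ethyl group, the ester group, C1 and C7. C1 is a methylene link to C4. C7 bears the ring oxygen and one hydrogen, and C4 bears the ring carbonyl carbon and one hydrogen. In this class two molecules meet at the saddle point; its barriers here are measured from the separated molecules, at B3LYP-D3(BJ)/def2-SVP, gas phase, on that level's own geometries and harmonic frequencies. To the electronic barrier is added the change in zero-point energy, the energy that a molecule's vibrations keep even at absolute zero. The electronic barrier of this step, 12.2 kcal/mol, becomes 13.6 kcal/mol with zero-point energy: the correction amounts to +1.4 kcal/mol. 180 of this class's steps give a median correction of +1.5 kcal/mol; their middle four fifths span +1.3 kcal/mol to +1.7 kcal/mol; the step told here lies inside that range. With only the electronic barrier of a further step in hand: add 1.5 kcal/mol, keep 0.2 kcal/mol as margin; at least four of five counted steps lay inside. Applied here the rule yields 13.7 kcal/mol, the calculation 13.6 kcal/mol; that leaves 0.1 kcal/mol, which is inside the margin.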